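`C[Si](C)(C)C[C@:3]1(C)[CH:1]=[CH:2][CH2:8]1`

Four bonds have to be tracked in this molecule, C3-C8, C3-C1, C2-C8 and C1-C2, and all four stand in the drawing: `C[Si](C)(C)C[C@:3]1(C)[CH:1]=[CH:2][CH2:8]1>>C[Si](C)(C)C/[C:3](C)=[CH:1]/[CH:2]=[CH2:8]`.

The step drawn here, read from left to right, is an electrocyclic ring opening of a cyclobutene.

The starting material is a four-membered carbon ring with its atoms in the sequence C3, C1, C2, C8, and with one double bond in the ring, C1-C2. C1 and C2 each carry one hydrogen. C8 is a plain ring methylene, joined to C2 on one side and to C3 on the other. C3 carries no hydrogen: beyond its two ring bonds it has a methyl group and a trimethylsilylmethyl group, with a methylene between C3 and the silicon. C3 is a stereocentre, and the drawing gives one enantiomer. The silicon is bonded to no reacting atom, and none of its bonds changes.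

Nothing is added or lost, so reactant and product are isomers. One bond breaks: C3-C8, the single bond between the substituted ring carbon and the ring methylene. No bond forms between atoms that were apart. The other three changes are changes of order along the same chain of four carbons. C3-C1, a single bond in the ring, rises to a double bond. C1-C2 drops to a single bond. C2-C8, also single in the ring, rises to a double bond.

The product is an open-chain diene with no ring. C8 is now a terminal methylene end. C3 is an alkene carbon that bears the methyl and trimethylsilylmethyl groups, and the stereocentre is gone. As drawn, the trimethylsilylmethyl group and C2 stand trans across C3-C1.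

Both barriers count from the reactant at its lowest located minimum, at B3LYP-D3(BJ)/def2-SVP, with geometries and harmonic frequencies of that level, as an ideal gas at 298.15 K and 1 atm; in this class one molecule passes through the saddle point. From electronic to Gibbs free energy a barrier adds three changes: zero-point energy, thermal enthalpy, and entropy times minus the temperature. The barrier goes from 32.6 kcal/mol in electronic energy to 30.7 kcal/mol in free energy: by -1.9 kcal/mol. By itself the entropy term is -0.2 kcal/mol: on one molecule's way to the saddle point, translation and nearly all rotation stay as they were. Over 208 counted reactions of the class: a median of -1.8 kcal/mol, -2.5 kcal/mol to -1.3 kcal/mol for four in five; here it lies inside that range. For a further reaction of the class: its electronic barrier less 1.8 kcal/mol, margin 0.7 kcal/mol: enough in at least four of five counted reactions. 32.6 kcal/mol less 1.8 kcal/mol leaves 30.8 kcal/mol; computed: 30.7 kcal/mol; the gap, 0.1 kcal/mol, lies inside the margin.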